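Let us put the whole step on the board: `n1c(-c2cc(F)c(cc2Cl)OC[C@@H](CO)[NH2+:5][C@:1](OC(C)(C)C)([O-:7])Oc2ccccc2)noc1-c1cc(c(OCC)nc1)Cl.c1cc[nH:4][c:2](c1)=[O:10]>>c1(-c2onc(-c3cc(F)c(OC[C@H]([NH:5][C@@:1](OC(C)(C)C)(Oc4ccccc4)[OH:7])CO)cc3Cl)n2)cc(Cl)c(OCC)nc1.c1c[c:2]([OH:10])[n:4]cc1`.

The forecaster pictured the pyridone as a bridge lying across the charged pair of the substrate. Let us read the drawing slowly before we go on with that thought. In the substrate C1 carries N5, O7, a phenoxy oxygen and a tert-butoxy oxygen. N5 bears a positive formal charge and O7 a negative one, and H5 is one of the hydrogens on N5. In the pyridone N4 carries H4 and C2 carries O10. Between the two sides of the drawing, O7-H4 and H5-O10 form, and N5-H5 and N4-H4 break. In the products O7 bears the former H4, O10 bears the former H5, and N5 is neutral. What happens here is a proton relay by way of 2-pyridone that turns a zwitterionic tetrahedral adduct into the neutral one.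

Back to the forecaster, then. In the gas phase the forecaster judged the separated charges on N5 and O7 to be very poorly stabilised. The forecaster thought the alkoxide on C1 a strong base. It reasoned that N5 should be unusually acidic on a carbon bearing three oxygens. Both transfers should therefore run downhill. Such a driving force should leave little real chemical resistance. With the partners pre-organised, the cost should come from tightening the ring and moving the protons.

The forecaster expected the two transfers to be concerted but asynchronous. The alkoxide would be the most aggressive partner, so H4 should leave N4 first. H4 should sit largely on O7 at the transition state, and the pyridone should take on pyridonate character. N4-H4 should be the more stretched of the two bonds that break. The developing anion should then pull on H5. The forecaster expected H5 to stay nearer N5 than O10 at the saddle. It expected N5-H5 to be stretched only moderately.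

Now the calculation. Geometries and energies rest on the neural network potential OrbMol v2. Gas-phase electronic energy is meant, measured from the path's first minimum; in that minimum the molecules lie together as a single complex. For the step as a whole the computation yields a -4.4 kcal/mol reaction energy from one end of the path to the other, the products lying together as one complex. How high is the climb? It comes out as a barrier of 4.8 kcal/mol, and the blind forecast of 3.0 kcal/mol for the barrier lay 1.8 kcal/mol too low. Just one starting arrangement and conformer of the partners was followed.

Next we ask how far each bond has changed at the saddle point. The Wiberg bond orders were computed with GFN2-xTB. The forming bonds show O7-H4 with a bond order of 0.45 at the saddle and H5-O10 with a bond order of 0.31. The breaking bonds show N5-H5 with a bond order of 0.56 and N4-H4 with a bond order of 0.42. The oxygens that take up the protons are each bonded to a carbon, and those bonds show C1-O7 with a bond order of 1.13 and O10-C2 with a bond order of 1.34.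

Now the lengths of the forming bonds. O7-H4 in the transition structure, 1.20 Å, is shorter than H5-O10, 1.33 Å. For comparison we write O7-H4 at 0.99 Å at the product end of the path and H5-O10 at 1.00 Å at the product end of the path.

Now take the proton on N5. We set N5-H5 at 1.05 Å at the reactant end of the path beside N5-H5 of length 1.18 Å at the transition state. The guess of 1.20 Å for N5-H5 came out 0.02 Å too long.

The proton on N4 remains. In the calculation we have N4-H4 at 1.05 Å at the reactant end of the path. N4-H4 at the saddle point, 1.29 Å, is longer than N5-H5, 1.18 Å. The blind guess of 1.45 Å for N4-H4 in the transition state lay 0.16 Å too long. The potential imitates ωB97M-V with def2-TZVPD. One shift fitted to DFT on similar steps lowered the energy of the saddle point by three tenths of a kcal/mol. The electronic energies include no zero-point energy, and a hydrogen moves in this step.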